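`Fc1c(F)c(F)c(/[N:3]=[CH:5]/[C:7]2=[C:4]([CH3:9])CCC2)c(F)c1F`

Could you take me through this step, starting from its structures?

Gladly, and we begin with the groups at the reacting atoms. N3 carries a pentafluorophenyl ring with five fluorines on it, C5 carries one hydrogen, and C9 is a methyl carbon on C4, with H9 among its hydrogens. The reaction as drawn is `Fc1c(F)c(F)c(/[N:3]=[CH:5]/[C:7]2=[C:4]([CH3:9])CCC2)c(F)c1F>>Fc1c(F)c(F)c([NH:3]/[CH:5]=[C:7]2/CCC[C:4]2=[CH2:9])c(F)c1F`. As drawn, from left to right, this step is a [1,5] sigmatropic shift of hydrogen from a methyl group, cis to the imine carbon and facing the lone pair of nitrogen, to the nitrogen of a 1-azadiene, giving a dienamine.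

The molecule on the left has N3 and C5 joined by a double bond, and C5 bonded to C7, a ring carbon with a second double bond to C4. The carbon ring of this molecule has five members. The molecule on the right is the dienamine, an isomer of the one on the left. Its new bond is H9-N3, and H9-C9 is gone. N3 bears no hydrogen on the left and one on the right, and C9 bears three on the left and two on the right. Along the chain from N3 to C9, C5-N3 drops to a single bond, C7-C5 rises to a double bond, C4-C7 drops to a single bond, and C9-C4 rises to a double bond. The two carbon-carbon double bonds of the product each have one end in the ring, at C4 and at C7, and one end outside it, at C9 and at C5. Neither side carries a formal charge.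

A single level serves throughout, B3LYP-D3(BJ)/def2-SVP in the gas phase, for geometries and harmonic frequencies too; each reaction energy is the difference between the reactant and the product, each at its lowest located minimum: what the product side has, less what the reactant side has; the class is one in which one molecule becomes another; 298.15 K, every species an ideal gas at 1 atm. For this step the calculation gives a reaction energy of 3.4 kcal/mol in electronic energy and of 4.9 kcal/mol in free energy: its correction is +1.5 kcal/mol. +0.7 kcal/mol is the entropy term by itself: with the count of molecules unchanged, translation carries over and rotation nearly so; the rest of the correction, +0.8 kcal/mol, is zero-point energy and thermal enthalpy. Class aside, over 14,077 computed steps in which one molecule becomes another, none larger than 26 non-hydrogen atoms, the corrections have their median at 0.0 kcal/mol; -1.7 kcal/mol to +2.8 kcal/mol holds four in five; so a step of no known class is estimated by its electronic reaction energy unchanged, with 2.8 kcal/mol as the margin. Within the class, over 71 counted steps, the correction has its median at +1.2 kcal/mol; +0.7 kcal/mol to +2.0 kcal/mol holds four of five; this step lies inside that range. With the class known, add 1.2 kcal/mol to a further step's electronic reaction energy to get the one in free energy, with a margin of 0.8 kcal/mol (how far that range reaches from its median); both margins are on the correction between the two kinds of energy, neither on the level's own error. Worked on this step, the rule by the count of molecules keeps 3.4 kcal/mol; computed: 4.9 kcal/mol; 1.5 kcal/mol apart, inside the count's margin of 2.8 kcal/mol. By the class's rule the estimate is 3.4 kcal/mol plus 1.2 kcal/mol, or 4.6 kcal/mol: a gap of 0.3 kcal/mol to the computed 4.9 kcal/mol, inside that rule's margin of 0.8 kcal/mol; here the class's rule comes nearer.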